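How far along its path does the saddle point of the step `COC(=O)[C:10]1=[CH:5][C@@H:4]2[C:9](=O)[O:7][C@H:2]1[C:1](C(F)F)=[CH:11]2>>COC(=O)[c:10]1[cH:5][cH:4][cH:11][c:1](C(F)F)[cH:2]1.O=[C:9]=[O:7]` lie, and where does that place it among the steps of its class?

The bonds that have to break are C4-C9 and C2-O7; these two bonds break, and none forms. The step drawn here, read from left to right, is a retro-Diels-Alder loss of carbon dioxide from the bicyclic adduct of a 2-pyrone and an alkyne.

The reactant is a bicycle with two bridgehead carbons, C2 and C4, linked by three bridges of two atoms each. One bridge consists of C5 and C10, joined by a double bond. A second consists of C11 and C1, also joined by a double bond. The third is the lactone bridge: C9 is a carbonyl carbon bound to C4, and O7 is the ring oxygen bound to C2 and to C9. Each ring drawn through two of the bridges has six atoms.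

Each bridgehead carries one hydrogen. C10 bears the methyl ester group, and C1 bears the difluoromethyl group. Both of these substituted carbons are bonded directly to C2, which also holds O7, so C2 has the two groups on its neighbouring atoms. C4 has plainer neighbours: C5 and C11 each carry a single hydrogen, and its third ring bond goes to the carbonyl carbon C9.

With C4-C9 and C2-O7 broken, the lactone bridge departs as carbon dioxide, and O7-C9 rises to a double bond. The six carbons C1, C2, C4, C5, C10 and C11 remain linked in their ring, which is now a benzene ring. In that ring C4-C5, C4-C11, C10-C2 and C2-C1, all drawn single in the reactant, gain double-bond character. C5-C10 and C11-C1, drawn double in the reactant, give up part of theirs. The ester group stays on C10 and the difluoromethyl group stays on C1, with C2 and its hydrogen between them. The two stereocentres of the reactant, C2 and C4, become flat ring carbons, and the product has no stereocentre.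

Energies are electronic, at B3LYP-D3(BJ)/def2-SVP in the gas phase, counted from the minimum at the reactant end of the path; how far a bond has come means the share made of its change in Wiberg bond order between the path's two ends. 14.5 kcal/mol is the barrier, -52.8 kcal/mol the reaction energy. At the saddle point C4-C9 measures 1.79 Å (bond order 0.61) and C2-O7 measures 1.90 Å (bond order 0.47). The 372 steps of its class, computed alike, have a median of 39% for how far the two breaking bonds have come at the saddle point, and eight of ten lie between 36% and 41%; here it is 40% on the mean: this step lies at the upper edge of that span, within a point of its end. Cut in two at their median reaction energy, -53.4 kcal/mol, these steps stand so: the more downhill half has its saddle points at a median of 39%, the other half at 39%: within a point of each other: in this class the two halves do not part; this step is of the less downhill half. Beside two other classes computed alike, from the most downhill on, each with its median reaction energy and the median of how far the bonds have come at its saddle points: this step's own class, 372 steps: -53.4 kcal/mol, 39%; 119 steps of the kind a [2+2] cycloaddition of two ketenes to a 4-alkylidene beta-lactone (the diketene type): -30.8 kcal/mol, 33%; 227 steps of the kind a loss of carbon monoxide from a pyrrole-2,3-dione to an imidoylketene: +38.0 kcal/mol, 74%. Over the steps of this step's class the bond in C4-C9's place is the further along at the saddle point in 0 of every 100, the one in C2-O7's place in 83; in 17 the two are level or no call can be made; for this step no call can be made. Eight of ten or more of the steps of this step's class keep within 3 points of its median; allow for as much on a next step of the class. At the more reliable ωB97M-V/def2-TZVP the median reaction energy for the loss of carbon monoxide from a pyrrole-2,3-dione to an imidoylketene would be about +29 kcal/mol in place of +38.0 kcal/mol.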